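`[Pd+:2]([c:3]1c(nn(C)c1-c1oc(n(C)n1)=O)CC)(<-[OH:1][B-:5]1([c:6]2ccc(cc2)F)OCCO1)<-[P:4](C(C)(C)C)(C(C)(C)C)c1c(-c2ccccc2)cccc1`

A: On both sides of this step the same groups sit on palladium: the phosphine at P4, the hydroxyl oxygen O1, and the pyrazole ring at C3, which carries an ethyl group, a methyl on nitrogen and an oxadiazolone ring. `[Pd+:2]([c:3]1c(nn(C)c1-c1oc(n(C)n1)=O)CC)(<-[OH:1][B-:5]1([c:6]2ccc(cc2)F)OCCO1)<-[P:4](C(C)(C)C)(C(C)(C)C)c1c(-c2ccccc2)cccc1>>[Pd:2](<-[P:4](c1ccccc1-c1ccccc1)(C(C)(C)C)C(C)(C)C)([c:6]1ccc(F)cc1)(<-[OH:1][B:5]1OCCO1)[c:3]1c(CC)nn(C)c1-c1oc(=O)n(C)n1`

B: Pd2 carries biphenylyl di-tert-butylphosphine through P4. And what sits on boron?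

A: B5 holds O1, the ring made with the oxygens of an ethanediol unit, and a para-fluorophenyl group. At the start C6 is bound to B5 and already reaches the fourth site on Pd2.

B: Then the para-fluorophenyl group is the traveller. What happens here is a transmetalation from boron to palladium.

A: Pd2-C6 forms and C6-B5 breaks. The drawing leaves the distances, the angles and the energies open.

B: The origin of energies and geometries is a neural network potential, OrbMol v2.

A: How far does C6 stand from each partner along the path?

B: In the first minimum Pd2-C6 is 2.35 Å, at the saddle point 2.14 Å, in the second minimum 2.02 Å. In the first minimum C6-B5 is 1.64 Å, at the saddle point 1.95 Å.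

A: Which atoms face each other across palladium?

B: At the saddle point C6 stands opposite P4, and O1 opposite C3. The angle P4-Pd2-C6 runs from 175° in the transition structure to 178° in the second minimum.

A: What happens at the oxygen link and around B5?

B: Pd2-O1 is 2.12 Å in the first minimum and 2.17 Å at the transition state. The angle C6-Pd2-O1 goes from 69° in the first minimum to 77° at the saddle point and to 83° in the second minimum. The total of the angles between the oxygens at B5 is 325° in the first minimum, 340° in the transition structure and 360° in the second minimum.

A: And what does the energy profile look like?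

B: The scale is gas-phase electronic energy, from the starting form.

A: The path crosses a saddle point 7.8 kcal/mol above the start.

B: The barrier rests on a single starting conformer.

A: The step ends 5.5 kcal/mol below its start.

B: The potential imitates ωB97M-V/def2-TZVPD.

A: The second minimum then faces a return barrier of 13.3 kcal/mol.

B: Only this step of the coupling was computed, starting from the bound boronate.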